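Student: How does this azimine join this alkyne, and what does the path between them look like?

Tutor: Let us go slowly and begin with the drawing, which anyone can read without a calculation. The reaction is `CC(=O)[N-:5]/[N+:4](C)=[N:6]/C.CCOC(=O)[C:1]#[CH:3]>>CCOC(=O)[C:1]1=[CH:3][N:6](C)[N:4](C)[N:5]1C(C)=O`. The azimine holds a chain of three nitrogens: N5, N4 and N6. N5 is the end with the formal negative charge, and it carries an acetyl group. N4 is the middle atom, with the formal positive charge and a methyl group. N6 is the other end; it carries a methyl group too, and it is joined to N4 by a double bond as drawn. In the alkyne the triple bond lies between C1 and C3. C1 carries the ethyl ester group, and C3 carries a hydrogen. In the product as drawn, N5 with its acetyl group stands next to C1 with its ester group, and N6 with its methyl group stands next to C3 with its hydrogen.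

The step drawn here, read from left to right, is a 1,3-dipolar cycloaddition of an azimine to an alkyne.

What has to change can be read from the two sides of the reaction. Two bonds form, N6-C3 and N5-C1. N6-N4 drops to a single bond. C3-C1 is a triple bond on the left and a double bond on the right. The product as drawn contains a five-membered ring of three nitrogens and two carbons, and it bears no formal charges.

That leaves three things open. How high is the climb from the two partners? Where along the path does the transition state lie? And do N6-C3 and N5-C1 change together or one after the other?

Two conventions come with the numbers. Barriers are counted from the complex of the two partners; unless something else is named they are given in electronic energy, in the gas phase, at B3LYP-D3(BJ)/def2-SVP. The bond orders are of Wiberg's kind, in the IAO basis.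

Now follow the path from the reactant end. Watch the two gaps between the partners, N6 to C3 and N5 to C1, with the energy beside them. Take a point on the climb. At 24% of the stretch of the path in which the bonds change the electronic energy at B3LYP-D3(BJ)/def2-SVP in the gas phase is 13.2 kcal/mol above the complex of the two partners, with N6-C3 at 2.11 Å (bond order 0.27), N5-C1 at 2.54 Å (0.12).

Go on to the top of the climb and ask where it lies. The transition state comes at 33% of the stretch of the path in which the bonds change. For its height, the calculation gives a barrier in electronic energy above the complex of the two partners at B3LYP-D3(BJ)/def2-SVP in the gas phase that comes to 14.3 kcal/mol. Beside it stands a barrier in electronic energy above the complex of the two partners at ωB97M-V/def2-TZVP//B3LYP-D3(BJ)/def2-SVP in the gas phase that comes to 17.5 kcal/mol. Judged by how far the bond changes have come, the transition state is early.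

Now take up the question of the two new bonds. Along the path the bonds change in one stage. N6-C3 reaches half of its change at 42% of the stretch of the path in which the bonds change. N5-C1 reaches half of its change at 62% of that stretch.

Then go on to the close of the stretch. The two bonds to look at are the same ones, N6-C3 and N5-C1. At 99% of the stretch of the path in which the bonds change the electronic energy at B3LYP-D3(BJ)/def2-SVP in the gas phase is 34.1 kcal/mol below the complex of the two partners, with N6-C3 at 1.39 Å (bond order 1.16), N5-C1 at 1.50 Å (0.94). At 99% of that stretch the path is not yet at its end: the energy there lies 22.8 kcal/mol above the minimum at the product end of the path. The step comes with a -56.9 kcal/mol reaction energy in electronic energy between the minima at the two ends of the path at B3LYP-D3(BJ)/def2-SVP in the gas phase.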